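A forecaster was given the structures of one reaction, the bonds that change, the level and the medium; it saw no energy, no length and no bond order from the calculation. The reaction is `O=c1o[cH:7][cH:8][cH:1][cH:5]1.C[Si](C)(C)O[CH:3]=[CH2:4]>>C[Si](C)(C)O[C@H:3]1[C@@H:5]2C(=O)O[C@@H:7]([CH:8]=[CH:1]2)[CH2:4]1`. As drawn, from left to right, this step is a Diels-Alder reaction of a 2-pyrone with an alkene. Partner A is `O=c1[cH:5][cH:1][cH:8][cH:7]o1`, which bears C1, C5, C7 and C8, and partner B is `[CH2:4]=[CH:3]O[Si](C)(C)C`, which bears C3 and C4.

Partner A is a ring of six atoms, five carbons and one oxygen, and one of the carbons carries a carbonyl oxygen. C5 stands next to the carbonyl carbon and C7 next to the ring oxygen, with C1 and C8 between them. In partner B, C3 bears the trimethylsilyloxy group and C4 is a methylene end. Two bonds form, C5-C3 and C7-C4. C1-C8 rises to a double bond, while C5-C1, C8-C7 and C3-C4 each drop to a single bond. In the product the carbonyl carbon and the ring oxygen form a bridge between C5 and C7.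

The forecaster reasoned that the silyloxy group on C3 would push electron density onto C4. It reasoned that the carbonyl group and the ring oxygen would leave the ring short of electrons, with the largest acceptor character at C7 and C5; it was mistaken about C5, since the carbonyl group makes C7 and C1 the electrophilic carbons of the diene. The forecaster expected C4 to pair with C7, so that C7-C4 would be clearly shorter than C5-C3 at the transition state. The forecaster judged that the stabilisation given up by the ring should raise the barrier, and that the match between the partners should lower it. From these opposing effects the forecaster inferred a single figure for the barrier. The forecaster thought that long forming bonds and a partial loss of planarity in the ring should place the transition state midway between the two ends.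

The optimised saddle point has a C5-C3 distance of 2.60 Å at the transition state. The forecast of 2.55 Å for C5-C3 came out 0.05 Å too short, which counts as a hit. The second new bond appears in the same structure with a C7-C4 distance of 1.94 Å; the forecast of 2.12 Å for C7-C4 came out 0.18 Å too long. The path ends with a C5-C3 distance of 1.57 Å at the product end of the path and a C7-C4 distance of 1.54 Å.

The next question is how far the bonds have travelled, and here charges are IAO charges and bond orders are Wiberg bond orders in the IAO basis. The saddle point has C5-C3 with a bond order of 0.23 at the transition state and C7-C4 with a bond order of 0.53. C5-C3 has made 24% of its change in bond order, and C7-C4 has made 54% of its change in bond order. The two forming bonds have made 39% of their change in bond order on average. The blind forecast that the transition state would be central does not hold: the transition state is early.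

Inside the ring of partner A the calculation has C1-C8 with a bond order of 1.49 at the transition state, C5-C1 with a bond order of 1.39 and C8-C7 with a bond order of 1.27. Partner B contributes C3-C4 with a bond order of 1.38. Charge has moved between the two molecules: partner A has taken up 0.21 e of charge at the transition state, and partner B has given up 0.21 e of charge at the transition state. The methylene end carries -0.36 e on C4 at the reactant end of the path and -0.32 e on C4 at the transition state.

What remains is the height of the climb, and barriers are counted from the separated molecules; unless something else is named they are given in electronic energy with zero-point energy, in the gas phase, at B3LYP-D3(BJ)/def2-SVP. The whole step comes to a -19.9 kcal/mol reaction energy in electronic energy with zero-point energy between the separate, relaxed molecules of the two sides at B3LYP-D3(BJ)/def2-SVP in the gas phase. The cost of reaching the saddle point can be split by partner: the 23.5 kcal/mol of electronic energy to distort partner A, the 11.0 kcal/mol of electronic energy to distort partner B and the electronic interaction energy of -20.4 kcal/mol between them add up to the barrier of 14.1 kcal/mol in electronic energy above the separated molecules at B3LYP-D3(BJ)/def2-SVP in the gas phase. As for the medium, going from the gas phase to the SMD (solvation model based on density) continuum model of acetonitrile at B3LYP-D3(BJ)/def2-SVP, in electronic energy, lowers the barrier, counted from the separated molecules, by 1.4 kcal/mol. The same structures give a barrier in electronic energy with zero-point energy above the separated molecules at B3LYP/6-31G(d)//B3LYP-D3(BJ)/def2-SVP in the gas phase that comes to 25.8 kcal/mol. A further treatment gives a barrier in electronic energy with zero-point energy above the separated molecules at ωB97X-D/def2-SVP//B3LYP-D3(BJ)/def2-SVP in the gas phase that comes to 18.4 kcal/mol. Another gives a barrier in electronic energy with zero-point energy above the separated molecules at B3LYP-D3(BJ)/6-31G(d)//B3LYP-D3(BJ)/def2-SVP in the gas phase that comes to 15.7 kcal/mol. The reference treatment of this text gives a barrier in electronic energy with zero-point energy above the separated molecules at B3LYP-D3(BJ)/def2-SVP in the gas phase that comes to 15.7 kcal/mol; the blind forecast of 19.0 kcal/mol for the barrier in electronic energy with zero-point energy above the separated molecules at B3LYP-D3(BJ)/def2-SVP in the gas phase came out 3.3 kcal/mol too high.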